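Which of the two ring openings of this substituted four-membered ring ketone has the smaller barrier, and what can be said about how the two transition states compare?

Both paths set out from the same skeleton: a four-membered ring with a ketone, a trimethylsilyl group on the saturated carbon next to the carbonyl, and a cyclopropyl group on the neighbouring alkene carbon. In labels, the E-alkene path starts from `C[Si](C)(C)[C@@H:2]1[C:6](=O)[CH:9]=[C:4]1C1CC1` and the Z-alkene path from `C[Si](C)(C)[C@H:2]1[C:6](=O)[CH:9]=[C:4]1C1CC1`; the two drawings differ in the stereo mark at C2 alone. They are mirror images, and either enantiomer can take either path. The two reactions are written `C[Si](C)(C)[C@@H:2]1[C:6](=O)[CH:9]=[C:4]1C1CC1>>C[Si](C)(C)/[CH:2]=[C:4](\C1CC1)[CH:9]=[C:6]=O` and `C[Si](C)(C)[C@H:2]1[C:6](=O)[CH:9]=[C:4]1C1CC1>>C[Si](C)(C)/[CH:2]=[C:4](/C1CC1)[CH:9]=[C:6]=O`.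

The bonds that change are the same on both paths, and the drawn structures name them. C2 is bonded to the carbonyl carbon C6 and to the alkene carbon C4. C6-C2 breaks and the ring opens. C6-C9 rises to a double bond. C4-C2 rises to a double bond. C9-C4 drops to a single bond. The carbons then form an open chain running C2, C4, C9, C6, with the oxygen on C6, the silicon group still on C2 and the cyclopropyl group still on C4. The fork is therefore one of name: the E-alkene path ends at `C[Si](C)(C)/[CH:2]=[C:4](/[CH:9]=[C:6]=O)C1CC1`, the Z-alkene path at `C[Si](C)(C)/[CH:2]=[C:4](\[CH:9]=[C:6]=O)C1CC1`, and the two products differ in the arrangement about the new double bond between C4 and C2.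

Three questions stand open. How long is C6-C2 at each transition state? Where along its path does each saddle point lie? Which barrier is the smaller, and by how much?

Follow the E-alkene path. Its saddle point has C6-C2 at 2.12 Å at the E-alkene transition state. The Z-alkene path, followed in the same way, comes to C6-C2 at 2.15 Å at the Z-alkene transition state. On the measure of bond change, bond orders are Wiberg bond orders in the IAO basis, at B3LYP-D3(BJ)/def2-SVP. The transition state is central in both paths.

The heights come next, and energies are given in electronic energy at ωB97M-V/def2-TZVP//B3LYP-D3(BJ)/def2-SVP in the gas phase, unless something else is named, and a barrier is counted from the reactant at its lowest located minimum. In the calculation, going from the Z-alkene path to the E-alkene path raises the barrier in electronic energy above the reactant at its lowest located minimum at ωB97M-V/def2-TZVP//B3LYP-D3(BJ)/def2-SVP in the gas phase by 3.8 kcal/mol, from 23.7 kcal/mol to 27.5 kcal/mol. The Z-alkene path is favoured over the E-alkene path, of the paths computed.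

What sets the two transition states apart? Begin with the bond that breaks. C6-C2 at the Z-alkene transition state, 2.15 Å, and that bond at the E-alkene transition state, 2.12 Å, are about the same.

Then the two ends of each path: how do the products stand against the reactant? The reaction energy in electronic energy between the separate, relaxed molecules of the two sides at ωB97M-V/def2-TZVP//B3LYP-D3(BJ)/def2-SVP in the gas phase on the Z-alkene path, 2.0 kcal/mol, and that on the E-alkene path, 2.9 kcal/mol, are about the same.

And how do the barriers compare at the level of the geometries themselves? The barrier in electronic energy above the reactant at its lowest located minimum at B3LYP-D3(BJ)/def2-SVP in the gas phase on the Z-alkene path, 21.9 kcal/mol, is lower than that on the E-alkene path, 25.1 kcal/mol.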